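`[CH3:5][OH:9].FC(F)(F)[C:2](C1OCCO1)=[O:8]>>[CH2:5]=[O:9].FC(F)(F)[C@H:2](C1OCCO1)[OH:8]`

`[CH3:5][OH:9].CC(=O)OC[C:2](C(F)(F)F)=[O:8]>>[CH2:5]=[O:9].CC(=O)OC[C@@H:2](C(F)(F)F)[OH:8]`

Taken from left to right as drawn, each of the two reactions is an uncatalysed transfer of two hydrogens from an alcohol to a carbonyl group.

The 1,3-dioxolan-2-yl member and the acetoxymethyl member both have methanol on the left-hand side and formaldehyde on the right-hand side. In methanol, C5 bears H5 and O9 bears H9. The partner of methanol on the left-hand side is a ketone, with C2 as its carbonyl carbon, O8 as its carbonyl oxygen and a trifluoromethyl group on C2. Formaldehyde on the right-hand side consists of C5, O9 and the two remaining hydrogens on C5, and beside it stands a secondary alcohol in which C2 bears the former H5 and O8 bears the former H9. The right-hand side has two bonds that the left-hand side lacks, H5-C2 and H9-O8, while H5-C5 and O9-H9 are gone. C5-O9 rises to a double bond, and C2-O8 drops to a single bond. The one group that is changed is the remaining substituent of C2. In the 1,3-dioxolan-2-yl member it is a five-membered ring with two oxygens, joined to C2 through the ring carbon between them. In the acetoxymethyl member it is a methylene unit joined to C2, and this methylene carbon bears the ester oxygen of an acetate. On both sides of each reaction, the group stands directly on C2, one of the atoms whose bonds change.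

The reaction energies compared are electronic ones, from the single level B3LYP-D3(BJ)/def2-SVP; right-hand side less left-hand side, taken between the separate, relaxed molecules of the two sides: that is either member's reaction energy; the structures of reactants and products were optimised once, in the gas phase, and both media use them; lower means further towards the negative; at 1.0 kcal/mol or less apart, two reaction energies are too close to call.

The reaction energies in the gas phase are -7.0 kcal/mol (the 1,3-dioxolan-2-yl member) and -6.5 kcal/mol (the acetoxymethyl member): too close to call, the difference being 0.5 kcal/mol.

The 1,3-dioxolan-2-yl member has a reaction energy of -7.5 kcal/mol in a conductor-like polarizable continuum model of toluene, the acetoxymethyl member one of -6.2 kcal/mol: a difference of 1.3 kcal/mol, and the 1,3-dioxolan-2-yl member lies lower.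

On paper, the acetoxymethyl member's reaction forwards and the 1,3-dioxolan-2-yl member's backwards add up to an exchange, whose energy is the acetoxymethyl member's reaction energy less the 1,3-dioxolan-2-yl member's.

From the gas phase to the conductor-like model of toluene, -0.5 kcal/mol is the shift of the 1,3-dioxolan-2-yl member's reaction energy and +0.3 kcal/mol that of the acetoxymethyl member's; the difference was +0.5 kcal/mol and becomes +1.3 kcal/mol: a change of 0.8 kcal/mol.

Within the class (242 counted pairs from 215 reactions), the median shift of a reaction energy is 0.5 kcal/mol in size, the median change of a difference 0.3 kcal/mol; eight in ten differences change by 0.6 kcal/mol or less; a lower member is named in the gas phase in 153 pairs; in the conductor-like model of toluene that member stays lower in 146, gives way in none, and the call is too close in 7; this pair is one of the pairs counted for the class.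

In the case of one more pair from this class, no correction is applied: the difference in the gas phase is taken over in the conductor-like model of toluene, and eight times out of ten that misses by 0.6 kcal/mol or less; in 146 of the 153 ranked pairs the lower member stays the same; one reaction energy alone shifts by 0.5 kcal/mol in the median, more than the 0.3 kcal/mol of a difference but short of double; the counts compare one setting with the other and give no verdict on the continuum model.

This pair's own difference changes by 0.8 kcal/mol between the two settings, outside the rule's 0.6 kcal/mol; in the gas phase no lower member can be named, while in the conductor-like model of toluene the 1,3-dioxolan-2-yl member lies lower.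

How often such an estimate holds was counted on some computed cases of the class; for further cases it may hold less often.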